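Start with what the forecaster could see, and what it could not. It had the structures, the bonds that change, the level of theory, the medium and the question asked. It had no number from the calculation. You now stand where it stood, so take a good look at the drawing: `O=C(C(F)(F)F)[C@@H:8]([F:5])[CH2:9][SiH3:1]>>O=C(C(F)(F)F)[CH:8]=[CH2:9].[F:5][SiH3:1]`.

The step drawn here, read from left to right, is a four-centre beta-elimination of a 2-substituted ethylsilane.

Read the left side with me. C8 carries F5 and the trifluoroacetyl group. C9 is the methylene carbon joined to C8, and it carries the silyl group with Si1. On the right you find `C=CC(=O)C(F)(F)F` and `F[SiH3]`.

Which bonds have to change? Si1-F5 forms, while Si1-C9 and C8-F5 break, and C9-C8 rises to a double bond. The transition state in question is the s-cis one, with the oxygen of the non-reacting carbonyl group on the same side of its bond to C8 as the forming double bond C9-C8.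

Now, what would you reason from that drawing alone? The forecaster reasoned that the strong carbon-fluorine bond would be costly to give up. It reasoned that the very strong silicon-fluorine bond would pay much of that cost. The forecaster thought that the trifluoroacetyl group would resist the loss of electron density at C8 and would push the barrier up. The forecaster expected the developing double bond to gain conjugation with the carbonyl in the s-cis geometry, and that this would partly offset the penalty. The forecaster assumed that a large and readily hypervalent silicon would tolerate partial bonding to C9 and F5 at once, which should keep the barrier from being prohibitive. The forecaster reasoned its way from there to a figure for the barrier.

What about the geometry? The forecaster expected Si1-C9 to be stretched beyond its normal length. It expected Si1-F5 to be partly formed and still longer than in free fluorosilane. The forecaster reasoned that bond breaking and bond making would both be advanced and that neither would be complete. The forecaster concluded that the transition state would be central.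

Now let us turn to the calculation, with one convention to keep in mind: energies are given in electronic energy at B3LYP-D3(BJ)/def2-TZVP//B3LYP-D3(BJ)/def2-SVP in the gas phase, unless something else is named, and a barrier is counted from the reactant at its lowest located minimum. The step as a whole carries a -22.4 kcal/mol reaction energy in electronic energy between the separate, relaxed molecules of the two sides at B3LYP-D3(BJ)/def2-TZVP//B3LYP-D3(BJ)/def2-SVP in the gas phase.

And how high is the climb? The calculation gives a barrier in electronic energy above the reactant at its lowest located minimum at B3LYP-D3(BJ)/def2-TZVP//B3LYP-D3(BJ)/def2-SVP in the gas phase that comes to 33.2 kcal/mol. The blind forecast of 35.0 kcal/mol for the barrier in electronic energy above the reactant at its lowest located minimum at B3LYP-D3(BJ)/def2-TZVP//B3LYP-D3(BJ)/def2-SVP in the gas phase lies 1.8 kcal/mol over the calculated value and counts as a hit.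

Next come the lengths, beginning with the breaking bond to silicon. The path opens with Si1-C9 at 1.91 Å at the reactant end of the path, and the saddle point has Si1-C9 at 2.13 Å at the transition state. The forecast of 2.20 Å for Si1-C9 is 0.07 Å longer than the calculated value and counts as a hit.

What about the new bond to fluorine? The path ends with Si1-F5 at 1.64 Å at the product end of the path, and the saddle point has Si1-F5 at 1.92 Å at the transition state. The forecast of 1.90 Å for Si1-F5 is 0.02 Å shorter than the calculated value and counts as a hit.

That leaves the third bond in the ring of atoms you have been following. In the optimised structures you find C8-F5 at 1.39 Å at the reactant end of the path and then C8-F5 at 1.89 Å at the transition state.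

How does the saddle point move? It has a single imaginary frequency of 505i cm-1. Si1-F5 makes up 22% of the stretching of the three forming and breaking bonds in the imaginary mode, Si1-C9 makes up 23% of the stretching of the three forming and breaking bonds in the imaginary mode, and C8-F5 makes up 55% of the stretching of the three forming and breaking bonds in the imaginary mode. Along the path the bonds change in one stage.

To go beyond lengths, you need one more convention: by bond order is meant the Wiberg bond order in the IAO basis, by charge the IAO charge, at B3LYP-D3(BJ)/def2-SVP. Where does the electron density sit? Set a charge of -0.31 e on F5 at the reactant end of the path beside a charge of -0.49 e on F5 at the transition state. For Si1 the pair is a charge of 0.62 e on Si1 at the reactant end of the path and a charge of 0.79 e on Si1 at the transition state.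

Now look at the bonds themselves at the saddle point. There you read a bond order of 0.33 for Si1-F5, a bond order of 0.51 for Si1-C9 and a bond order of 0.31 for C8-F5. The bond between the two carbons shows a bond order of 1.37 for C9-C8.

How far has each bond come? Si1-F5 stands at 47% of its change in bond order, Si1-C9 stands at 44% of its change in bond order, and C8-F5 stands at 65% of its change in bond order. Across the set, the three forming and breaking bonds have made 52% of their change in bond order on average.

Where does that leave the transition state? The blind forecast that the transition state would be central holds: the transition state is central.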